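`[Cl:5][C:2][Cl:4].COc1ccccc1C(C)(C)[C:8]#[CH:6]`

Bonds to make: C2-C6 and C2-C8, both from the same carbon, in this reaction: `[Cl:5][C:2][Cl:4].COc1ccccc1C(C)(C)[C:8]#[CH:6]>>COc1ccccc1C(C)(C)[C:8]1=[CH:6][C@:2]1([Cl:5])[Cl:4]`. As drawn, from left to right, this step is an addition of a singlet carbene to an alkyne (a cyclopropene forms).

Note to self, the partners as drawn. The left one is dichlorocarbene, `[Cl:5][C:2][Cl:4]`: a single carbon, C2, with two bonds, one to Cl4 and one to Cl5, plus no hydrogen and no formal charge. The right one, `[CH:6]#[C:8]C(C)(C)c1ccccc1OC`, is a terminal alkyne, with its triple bond between C6 and C8. C6 is the end carbon and bears one hydrogen. C8 bears no hydrogen; its one substituent is a quaternary carbon, which holds two methyl groups and a benzene ring. On that ring, the carbon next to the point of attachment carries a methoxy group. The two alkyne carbons therefore differ: C2 has to bond to a hydrogen-bearing end and to an end that carries the whole substituent.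

Nothing breaks outright in the drawing, and no atom leaves either partner. The methoxy group, the benzene ring and the two methyl groups have no part in any drawn bond change. The triple bond C6-C8 is a double bond on the product side.

What is new in the product is a three-membered ring of C2, C6 and C8, with the double bond between C6 and C8. C2 is now a ring carbon bearing both chlorines, C6 keeps its hydrogen, and C8 keeps the quaternary carbon.

Electronic energies in the gas phase, barriers from the complex of the two partners; both levels on geometries from B3LYP-D3(BJ)/def2-SVP. From the separated molecules this step's barrier at M06-2X/def2-TZVP reads 0.7 kcal/mol; they first bind to a complex 4.6 kcal/mol below them, and from that complex the barriers here are counted. This step's barrier is 5.3 kcal/mol at M06-2X/def2-TZVP and 5.8 kcal/mol at ωB97M-V/def2-TZVP: it moves by +0.5 kcal/mol. Over 111 steps of the class, computed alike, that change has a median of +0.9 kcal/mol; its middle eight tenths run from +0.4 kcal/mol to +1.6 kcal/mol: this step lies inside that span. A next step of this class computed alike: its barrier at M06-2X/def2-TZVP plus the class's median, give or take 0.7 kcal/mol, is what to expect at ωB97M-V/def2-TZVP: it held in eight of ten or more of these steps. This step's own sum, 6.2 kcal/mol, misses its barrier at ωB97M-V/def2-TZVP by 0.4 kcal/mol: within the allowance; taken as it is, the barrier at M06-2X/def2-TZVP misses that at ωB97M-V/def2-TZVP by 0.5 kcal/mol; this step is itself among the 111 steps counted.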